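`O=[C:6]1[CH:1]=[C:5](c2ncco2)[C@H:4]1Cl`

Bonds to account for: C6-C4 breaks, no new bond forms between separate atoms, and three bonds change their order. C6-C1 rises to a double bond, C5-C4 rises to a double bond, and C1-C5 drops to a single bond. The whole reaction, with labels: `O=[C:6]1[CH:1]=[C:5](c2ncco2)[C@H:4]1Cl>>O=[C:6]=[CH:1]/[C:5](c1ncco1)=[CH:4]\Cl`.

The reactant is `O=[C:6]1[CH:1]=[C:5](c2ncco2)[C@H:4]1Cl`, a four-membered carbon ring with one ketone carbonyl, one ring double bond and one saturated ring carbon. Going round the ring: C6 carries the carbonyl oxygen and is bonded to C1 and C4; C1 carries one hydrogen and is double-bonded to C5; C5 carries the oxazole ring and is bonded to C4; C4 carries one hydrogen and the chlorine, and it is the one stereocentre of the molecule. The oxazole is a five-membered ring with one nitrogen and one oxygen, attached through the carbon that stands between those two heteroatoms. Note for later: the chlorine sits directly on one end of the bond that breaks, and the carbonyl oxygen on the other end. The oxazole ring sits on C5, next to C4 and C1, and on neither end of that bond.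

The product is `O=C=C/C(=C\Cl)c1ncco1`, labelled `O=[C:6]=[CH:1]/[C:5](c1ncco1)=[CH:4]\Cl`: an open chain, with the four-membered ring gone. C6 stands at one end of the chain, with one double bond to oxygen and one to C1. C1 keeps its hydrogen. C5 still carries the oxazole ring, which is untouched and now hangs as a branch from the middle of the chain. C4 keeps its hydrogen and its chlorine, stands at the other end of the chain, and is no longer a stereocentre. As drawn, C1 and the chlorine stand on the same side of the double bond at C4, with the oxazole ring on the opposite side.

As drawn, this reaction is an electrocyclic ring opening of a cyclobutenone to a vinylketene; a card of that class is counted over 59 such reactions that we have computed ourselves, each with a path that joins its two ends; all of them have an aryl or hetaryl group as their varied group. A barrier counts from the minimum at the reactant end of the path; all energies are electronic, at ωB97M-V/def2-TZVP//B3LYP-D3(BJ)/def2-SVP in the gas phase. From 24.1 kcal/mol to 37.2 kcal/mol run the middle eight tenths of the card's barriers; the median of all is 29.2 kcal/mol. How far such an estimate carries, the members show: left out in turn and given the median of the others, they are missed by 4.5 kcal/mol on the mean; for 20% of them the estimate lies within two kcal/mol. Left out in its turn, this reaction is given 29.1 kcal/mol. The calculation gives a barrier of 34.4 kcal/mol. That lies inside the span of the card's middle eight tenths. At 5.3 kcal/mol too low, the estimate's miss is larger than the card's mean error of 4.5 kcal/mol. At the saddle point, C6-C4: between 2.11 Å and 2.17 Å in eight of ten of the card's reactions, 2.13 Å by the card's estimate, 2.15 Å in the calculation. By how far its bonds have changed, this is a central transition state.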